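Which bonds have to be made and broken in `CCOC(=O)/[CH:2]=[CH:1]/[CH2:8][N+:3](C)(C)[O-:6]>>CCOC(=O)[C@H:2]([CH:1]=[CH2:8])[O:6][N:3](C)C`? The step drawn here, read from left to right, is a [2,3]-Meisenheimer rearrangement of an allylic amine oxide. You make C2-O6 and you break C8-N3. Now look at the left side. What is the reactant? It is an ethyl ester whose carbonyl carbon stands on C2, and C2 is joined by a double bond, drawn trans, to C1. C1 carries the methylene carbon C8, and C8 is bonded to N3. N3 carries two methyl groups and O6; it has a formal positive charge, and O6 has a formal negative charge. What do you find on the right? The product is a neutral hydroxylamine derivative with no formal charges. C2 holds a hydrogen, the ester group, C1 and O6, and it is a stereocentre, drawn with one definite configuration. O6 is bonded to C2 and to N3, the nitrogen of a dimethylamino group. What about the carbon chain? C2-C1 drops to a single bond, and C1-C8 rises to a double bond. C8 is a methylene end, and with C1 it forms a vinyl group on C2. Each reaction energy is taken between the reactant and the product, each at its lowest located minimum; the comparison is of electronic energies in the gas phase; one set of geometries, optimised at B3LYP-D3(BJ)/def2-SVP, serves both levels. For this step the calculation gives a reaction energy of -13.9 kcal/mol at B3LYP-D3(BJ)/def2-SVP and of -11.6 kcal/mol at ωB97M-V/def2-TZVP, a shift of +2.3 kcal/mol. Over 91 counted steps of this class, the shift has its median at +3.3 kcal/mol; +1.3 kcal/mol to +4.1 kcal/mol holds eight of ten; this step, one of those counted, lies inside that span. On a further step of the class, add 3.3 kcal/mol to the value at B3LYP-D3(BJ)/def2-SVP, and the result estimates that step's reaction energy at ωB97M-V/def2-TZVP, give or take 2.0 kcal/mol, that span's farthest reach from its median; that margin is on the change of level alone; the margin, 2.0 kcal/mol, is more than half of the median's 3.3 kcal/mol: the rule tells which way the reaction energy shifts rather than by how much. Worked on this step, -13.9 kcal/mol plus 3.3 kcal/mol makes -10.6 kcal/mol, where ωB97M-V/def2-TZVP gives -11.6 kcal/mol, a gap of 1.0 kcal/mol, inside the margin; without the median shift the two values lie 2.3 kcal/mol apart.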